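`CC(C)/[CH:3]=[S+:7]/[O-:4].CC/[CH:2]=[CH:5]\C>>CC[C@@H:2]1[C@H:3](C(C)C)[S:7][O:4][C@@H:5]1C`

`CC(C)/[CH:3]=[S+:7]/[O-:4].C/[CH:5]=[CH:2]\C(F)(F)F>>CC(C)[C@H:3]1[S:7][O:4][C@@H:5](C)[C@H:2]1C(F)(F)F`

Read from left to right, both reactions drawn here are of one class: each is a 1,3-dipolar cycloaddition of a sulfine (a thiocarbonyl oxide) to an alkene.

The ethyl member and the trifluoromethyl member differ in a single group: the substituent on C2 of the alkene, which is ethyl in the ethyl member and trifluoromethyl in the trifluoromethyl member. The rest of the drawing is shared. Both members start from the same sulfine, with an isopropyl group on C3, a double bond from C3 to the positively charged S7, and a single bond from S7 to the negatively charged O4. Each alkene has its double bond between C2 and C5, a methyl group on C5, and the C2 substituent cis to that methyl group. The two ends of the sulfine, C3 and O4, add across the alkene: C3-C2 forms and O4-C5 forms. C2-C5 drops to a single bond, C3-S7 drops to a single bond, and the formal charges on S7 and O4 disappear. No bond breaks as drawn. The varied group sits directly on C2, a reacting atom that becomes one end of the new bond to C3. Each product is a saturated five-membered ring running S7, O4, C5, C2, C3, with the isopropyl group on C3, the methyl group on C5, and the ethyl or trifluoromethyl group on C2.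

A gap is called only where it is larger than 1.0 kcal/mol; no structure is optimised anew for either level: the geometries are those of B3LYP-D3(BJ)/def2-SVP; a barrier means, for both members, the height above the separated molecules; all barriers here are electronic energies in the gas phase. The barriers at M06-2X/def2-TZVP are 19.6 kcal/mol for the ethyl member and 17.7 kcal/mol for the trifluoromethyl member; between the two lies a gap of 1.9 kcal/mol, the trifluoromethyl member being the lower. The ethyl member's barrier stands at 20.0 kcal/mol and the trifluoromethyl member's at 17.7 kcal/mol at ωB97M-V/def2-TZVP: the two lie 2.3 kcal/mol apart, and the trifluoromethyl member has the lower barrier. Between M06-2X/def2-TZVP and ωB97M-V/def2-TZVP the two barriers move by +0.4 kcal/mol (the ethyl member) and 0.0 kcal/mol (the trifluoromethyl member): the gap (the trifluoromethyl member's barrier less the ethyl member's) goes from -1.9 kcal/mol to -2.3 kcal/mol and so moves by 0.4 kcal/mol. Over 481 counted pairs, made of 378 reactions of this class, the same change of level moves a barrier by 0.3 kcal/mol in the median and a pair's gap by 0.2 kcal/mol, sizes without sign; eight of ten gaps move by 0.4 kcal/mol or less; counted over the 337 pairs whose gap is called at M06-2X/def2-TZVP: the same order at ωB97M-V/def2-TZVP in 320, the other order in none, too close to call in 17; the count holds this pair too. When a further pair of the class is taken up, the gap at M06-2X/def2-TZVP carries over to ωB97M-V/def2-TZVP as it is, within 0.4 kcal/mol in eight cases of ten; the barriers themselves move somewhat further: 0.3 kcal/mol in the median against 0.2 kcal/mol, less than twice as far; none of these numbers says how accurate either level is. This pair's gap moves by 0.4 kcal/mol, within the 0.4 kcal/mol that eight of ten keep; and the order stands: the lower barrier is the trifluoromethyl member's at M06-2X/def2-TZVP and at ωB97M-V/def2-TZVP.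

How often such an estimate holds was counted on some computed cases of the class; for further cases it may hold less often.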